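What has to happen to the bonds in `C=[C:2]=[O:8].O=[C:6]=[CH:4]Br>>C=[C:2]1[O:8][C:6](=O)[C@@H:4]1Br`, and how high is the barrier?

Let us start with the bonds. Two bonds have to form: C4-C2 and C6-O8. No bond disappears between these atoms, yet two of them change. C4-C6 drops to a single bond, and C2-O8 drops to a single bond.

Now read the two partners. `C=[C:2]=[O:8]` is ketene: a methylene end, the carbon C2 in the middle and the oxygen O8, joined by two double bonds in a row. `O=[C:6]=[CH:4]Br` is bromoketene, which has that skeleton too. Here C4 carries a bromine and a hydrogen, C6 stands in the middle, and the oxygen on C6 bears no label because its bonds stay as drawn.

Go through the atoms one at a time. C2 keeps its double bond to the methylene end and gains a new bond to C4. O8 starts as a terminal oxygen bonded to C2 alone and ends up bonded to both C2 and C6. C6 keeps its double bond to its own oxygen, which becomes the carbonyl group of the product. C4 ends with four single bonds, to bromine, hydrogen, C2 and C6, and it is a stereocentre as drawn.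

So ketene gives up its carbon-oxygen double bond, and bromoketene gives up its carbon-carbon double bond. Two open chains become one ring. Walk round the product `C=[C:2]1[O:8][C:6](=O)[C@@H:4]1Br`: C2, O8, C6, C4 and back to C2. That is a four-membered lactone ring, and the methylene end stays outside it, doubly bonded to C2.

That settles the bonds. The height of the barrier is a question for the calculation.

Each number in a solvent rests on single points at the gas-phase geometries, in electronic energy at B3LYP-D3(BJ)/def2-SVP, and is set against the gas phase; the barrier is counted from the complex of the two partners; up to 0.5 kcal/mol counts as about the same.

The calculation finds a barrier of 21.9 kcal/mol in the gas phase for this step.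

Acetonitrile lowers the barrier by 3.4 kcal/mol in the conductor-like model and lowers it by 3.6 kcal/mol in SMD.

Toluene lowers the barrier by 1.8 kcal/mol in the conductor-like model and lowers it by 1.8 kcal/mol in SMD.

In the conductor-like model the barrier comes out 1.6 kcal/mol lower in acetonitrile than in toluene.

Charges are IAO charges.

The labelled atoms are C2 and O8 of `C=[C:2]=[O:8]` and C4 and C6 of `O=[C:6]=[CH:4]Br`: C4-C2 and C6-O8 form, C4-C6 drops to a single bond, and C2-O8 drops to a single bond.

Signs aside, the labelled atoms bear about as much charge at the transition state as at the reactant end of the path.

In every 100 steps computed alike whose labelled atoms bear about as much charge, signs aside, at the transition state, acetonitrile in the conductor-like model lowers the barrier in 51, raises it in 16 and leaves it about the same in 33: this step belongs to the 51 with the lower barrier; in SMD acetonitrile lowers this step's barrier.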